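In `CC(=O)[C:4]#[N+:8][S-:5].[CH2:2]=[O:6]>>CC(=O)[C:4]1=[N:8][S:5][CH2:2][O:6]1`, the bonds to be made are C4-O6 and S5-C2, while O6-C2 drops to a single bond and C4-N8, triple on the left, is drawn double on the right. As drawn, from left to right, this step is a 1,3-dipolar cycloaddition of a nitrile sulfide to a carbonyl group. The nitrile sulfide is an open chain: C4 carries an acetyl group through its carbonyl carbon and is triple-bonded to N8, which bears a formal positive charge and is joined to S5, which bears a formal negative charge. Its partner is formaldehyde, in which C2, carrying two hydrogens, is double-bonded to O6. Of the atom pairs bonded on the left, none is parted on the right. The right side holds one neutral molecule, a five-membered ring running C4, N8, S5, C2, O6 and back to C4. In this ring the acetyl group stands on C4, and C2 is a methylene carbon between S5 and O6. By reaction energy is meant the difference between the separate, relaxed molecules of the two sides; one set of geometries, optimised at B3LYP-D3(BJ)/def2-SVP, serves both levels; the comparison is of electronic energies in the gas phase. This step's reaction energy is -33.3 kcal/mol at B3LYP/def2-SVP and -37.9 kcal/mol at B3LYP-D3(BJ)/def2-SVP: a shift of -4.6 kcal/mol. For this class (63 counted steps), the median shift is -7.3 kcal/mol, with eight of ten between -9.4 kcal/mol and -5.6 kcal/mol; this step is among those counted and lies over that span. With a further step of this class in hand, the reaction energy at B3LYP-D3(BJ)/def2-SVP is estimated as the one at B3LYP/def2-SVP less 7.3 kcal/mol, give or take 2.1 kcal/mol (how far the span above reaches from its median); what the margin covers is the shift's spread among the counted steps, not the error of either level. For this step the rule yields -33.3 kcal/mol less 7.3 kcal/mol, that is -40.6 kcal/mol, where B3LYP-D3(BJ)/def2-SVP gives -37.9 kcal/mol; the difference, 2.7 kcal/mol, is outside the margin. With the geometries unchanged, a better level, ωB97M-V/def2-TZVP, gives this step a reaction energy of -47.2 kcal/mol.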